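Which bonds change in `C[C@H:4]1[CH2:6][NH:9][C@H:2]1C#N>>C[CH:4]=[CH2:6].[H]/[N:9]=[CH:2]\C#N`, and what barrier does this step have? In the reactant `C[C@H:4]1[CH2:6][NH:9][C@H:2]1C#N`, C2 carries the cyano group and one hydrogen, C4 carries the methyl group and one hydrogen, C6 is a methylene carbon, and N9 bears one hydrogen. A carbon-carbon bond breaks, a carbon-nitrogen bond breaks, a carbon-carbon single bond becomes a double bond and a carbon-nitrogen single bond becomes a double bond: this pattern the step shares with the other members of its class, steps that start from one molecule, all from two public data sets, all recomputed at one level. Membership goes by the changing bonds and by which of them share an atom, not by what else the molecule bears; the largest member has 9 non-hydrogen atoms.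

The reactant is an azetidine, a saturated ring of four atoms in which C2 is bonded to C4, C4 to C6, C6 to N9 and N9 back to C2. Both C2 and C4 are stereocentres as drawn. Two ring bonds are lost: C4-C2 breaks, and C6-N9 breaks. The other two ring bonds gain an order: C4-C6 rises to a double bond, and N9-C2 rises to a double bond. One molecule gives two. At the saddle point, C2, C4, C6 and N9 are the reacting atoms, and they form a ring of four atoms. In the product propene, `[CH2:6]=[CH:4]C`, C4 bears the methyl group and one hydrogen, and C6 is a methylene end. In the imine `[H]/[N:9]=[CH:2]\C#N`, N9 bears one hydrogen, and C2 bears the cyano group and one hydrogen.

The two barriers told here count from the minimum at the reactant end of the path; in this class one molecule passes through the saddle point; all at B3LYP-D3(BJ)/def2-SVP in the gas phase, the geometries and harmonic frequencies too. Vibrations keep half a quantum each even at absolute zero: the zero-point energy; its change on the way to the saddle point goes into the barrier. This step has an electronic barrier of 84.8 kcal/mol; with zero-point energy it stands at 80.4 kcal/mol: a correction of -4.4 kcal/mol. 77 steps counted for the class: a median correction of -3.1 kcal/mol, four in five between -3.9 kcal/mol and -1.9 kcal/mol; this step's correction lies under that range. A margin of 1.2 kcal/mol around the electronic barrier less 3.1 kcal/mol took in at least four in five of these steps: keep it for a further step. 84.8 kcal/mol less 3.1 kcal/mol leaves 81.7 kcal/mol; computed: 80.4 kcal/mol; the gap, 1.3 kcal/mol, lies outside the margin.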